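What sits on the atoms that change? We write the step out in full: `Fc1cc(F)cc(-c2cccc([C:9]3=[CH:2][C:7](=[O:6])[C:5](=[O:8])[O:10]3)c2)c1>>Fc1cc(F)cc(-c2cccc([C:9]([CH:2]=[C:7]=[O:6])=[O:10])c2)c1.[C-:5]#[O+:8]`. On the left we read a five-membered ring of C9, C2, C7, C5 and O10. C5 carries the carbonyl oxygen O8 and is bonded to the ring oxygen O10 and to C7. C7 carries a carbonyl oxygen of its own, O6, and C2 beside it has a hydrogen. C9 is bonded to O10, and it bears a phenyl ring with a difluorophenyl ring on it.

Two bonds break, O10-C5 and C5-C7, and both of them end at C5. So C5 leaves with O8 as the small molecule on the right, and the open chain keeps the other ring atoms. In the chain, O10-C9 rises to a double bond, C2-C9 drops to a single bond, and C7-C2 rises to a double bond; in the small molecule, C5-O8 rises to a triple bond. The step drawn here, read from left to right, is a loss of carbon monoxide from a furan-2,3-dione to an alpha-oxoketene.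

Two questions now stand on the board. How high is the barrier for this step, and how far does that number differ from level to level? And what does the reaction energy come to at each level?

The saddle point and the minima on both sides are optimised at B3LYP-D3(BJ)/def2-SVP, and each further level is a single point on those geometries. The level is B3LYP-D3(BJ)/def2-SVP in the gas phase and the energies are given in electronic energy, unless something else is named; a barrier is counted from the reactant at its lowest located minimum. For the geometry's own level, the calculation gives a 28.3 kcal/mol barrier in electronic energy above the reactant at its lowest located minimum at B3LYP-D3(BJ)/def2-SVP in the gas phase. Beside it we write a reaction energy of 22.2 kcal/mol in electronic energy between the separate, relaxed molecules of the two sides at B3LYP-D3(BJ)/def2-SVP in the gas phase.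

Now we change the basis set alone. What do we find for the barrier? On the same geometries, the calculation yields a 25.2 kcal/mol barrier in electronic energy above the reactant at its lowest located minimum at B3LYP-D3(BJ)/def2-TZVP//B3LYP-D3(BJ)/def2-SVP in the gas phase. And for the two sides of the step? Here we write down a reaction energy of 15.6 kcal/mol in electronic energy between the separate, relaxed molecules of the two sides at B3LYP-D3(BJ)/def2-TZVP//B3LYP-D3(BJ)/def2-SVP in the gas phase. In electronic energy in the gas phase, the change from B3LYP-D3(BJ)/def2-SVP to B3LYP-D3(BJ)/def2-TZVP//B3LYP-D3(BJ)/def2-SVP lowers the barrier, counted from the reactant at its lowest located minimum, by 3.1 kcal/mol.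

Next we take the three remaining functionals, one by one, and ask the same two questions of each. The first of them comes out with a 29.3 kcal/mol barrier in electronic energy above the reactant at its lowest located minimum at M06-2X/def2-TZVP//B3LYP-D3(BJ)/def2-SVP in the gas phase. Its entry for the two sides is a reaction energy of 14.8 kcal/mol in electronic energy between the separate, relaxed molecules of the two sides at M06-2X/def2-TZVP//B3LYP-D3(BJ)/def2-SVP in the gas phase. In electronic energy in the gas phase, the change from B3LYP-D3(BJ)/def2-SVP to M06-2X/def2-TZVP//B3LYP-D3(BJ)/def2-SVP moves the barrier, counted from the reactant at its lowest located minimum, by 1.0 kcal/mol, which counts as about the same.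

On to the second name on the board, which yields a 32.3 kcal/mol barrier in electronic energy above the reactant at its lowest located minimum at PBE0-D3(BJ)/def2-TZVP//B3LYP-D3(BJ)/def2-SVP in the gas phase. Its entry for the two sides is a reaction energy of 25.1 kcal/mol in electronic energy between the separate, relaxed molecules of the two sides at PBE0-D3(BJ)/def2-TZVP//B3LYP-D3(BJ)/def2-SVP in the gas phase. In electronic energy in the gas phase, the change from B3LYP-D3(BJ)/def2-SVP to PBE0-D3(BJ)/def2-TZVP//B3LYP-D3(BJ)/def2-SVP raises the barrier, counted from the reactant at its lowest located minimum, by 4.0 kcal/mol.

The third name completes the list, with a 28.0 kcal/mol barrier in electronic energy above the reactant at its lowest located minimum at ωB97M-V/def2-TZVP//B3LYP-D3(BJ)/def2-SVP in the gas phase. Beside that barrier stands a reaction energy of 14.0 kcal/mol in electronic energy between the separate, relaxed molecules of the two sides at ωB97M-V/def2-TZVP//B3LYP-D3(BJ)/def2-SVP in the gas phase. In electronic energy in the gas phase, the change from B3LYP-D3(BJ)/def2-SVP to ωB97M-V/def2-TZVP//B3LYP-D3(BJ)/def2-SVP moves the barrier, counted from the reactant at its lowest located minimum, by 0.3 kcal/mol, which counts as about the same.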